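On seeing the two structures, the forecaster thought of the driving force. The structures are these: `CS[C:8]([O:4][CH2:7][C:3](OC(C)=O)=[CH2:5])=[S:2]>>CS[C:8](=[O:4])[S:2][CH2:5][C:3](OC(C)=O)=[CH2:7]`. As drawn, from left to right, this step is a concerted [3,3] rearrangement of an O-allylic thiono compound to the S-allylic thiolo compound.

What can be read off the drawing? C8 carries the methylthio group, a double bond to S2 and a single bond to O4. O4 is joined to C7, and C3 bears the acetoxy group and the double bond to C5. S2-C5 forms and O4-C7 breaks. C8-O4 rises to a double bond while S2-C8 drops to a single bond. C7-C3 rises to a double bond while C3-C5 drops to a single bond.

The forecaster reasoned that the step would gain strongly from a carbon-oxygen double bond in place of a carbon-sulfur double bond. It reasoned that a carbon-sulfur single bond in place of a carbon-oxygen single bond would add to that gain, mistaking the carbon-oxygen bond for the weaker of the two when it is in fact the stronger. The forecaster concluded that the step should be markedly exothermic and that its transition state should lie early. The forecaster expected the breaking bond to be only moderately stretched and the new sulfur-carbon contact to stay long. The forecaster guessed a length for each of these two bonds. The methylthio group on C8 was thought to lower the barrier. The forecaster argued that the boat arrangement of the six reacting atoms would raise it again. The forecaster guessed a barrier from these two effects.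

Each of these claims needs a number before it can be accepted. What has to be known first is the height of the climb, and a height means nothing until its zero is fixed. The convention comes now: barriers are counted from the minimum at the reactant end of the path; unless something else is named they are given in free energy (harmonic, 1 atm), in the gas phase, at ωB97M-V/def2-TZVP//B3LYP-D3(BJ)/def2-SVP. The transition state computed for this step is a boat. The calculation gives a barrier of 33.0 kcal/mol in free energy (harmonic, 1 atm) above the minimum at the reactant end of the path at ωB97M-V/def2-TZVP//B3LYP-D3(BJ)/def2-SVP in the gas phase. The blind forecast of 30.0 kcal/mol for the barrier in free energy (harmonic, 1 atm) above the minimum at the reactant end of the path at ωB97M-V/def2-TZVP//B3LYP-D3(BJ)/def2-SVP in the gas phase came out 3.0 kcal/mol too low.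

What separates the two ends of the path? The step comes with a reaction energy of -14.6 kcal/mol in free energy (harmonic, 1 atm) between the minima at the two ends of the path at ωB97M-V/def2-TZVP//B3LYP-D3(BJ)/def2-SVP in the gas phase.

Next comes the geometry, and the sceptic's question is a plain one: how far apart do the atoms of each changing bond stand? For the forming bond, the optimised structures show S2-C5 measuring 1.84 Å at the product end of the path and S2-C5 measuring 2.59 Å at the transition state. The forecast of 2.60 Å for S2-C5 came out 0.01 Å too long, which counts as a hit.

And the breaking bond? Here the calculation has O4-C7 measuring 1.44 Å at the reactant end of the path and O4-C7 measuring 1.93 Å at the transition state. The forecast of 2.08 Å for O4-C7 came out 0.15 Å too long, which counts as a hit.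

How far has each bond come? That calls for bond orders and charges: the charges are IAO charges and the bond orders are of Wiberg's kind, in the IAO basis, at B3LYP-D3(BJ)/def2-SVP. For the two bonds that form and break, the calculation assigns S2-C5 with a bond order of 0.30 at the transition state and O4-C7 with a bond order of 0.41. On C8 stand C8-O4 with a bond order of 1.43 and S2-C8 with a bond order of 1.39. On C3 stand C7-C3 with a bond order of 1.33 and C3-C5 with a bond order of 1.50.

What do the atoms at the ends of the two main bonds carry? Oxygen has -0.30 e on O4 at the reactant end of the path and -0.39 e on O4 at the transition state. Sulfur has -0.19 e on S2 at the reactant end of the path and -0.15 e on S2 at the transition state. The carbon bound to oxygen in the reactant has -0.06 e on C7 at the reactant end of the path and -0.10 e on C7 at the transition state. The carbon that receives sulfur has -0.29 e on C5 at the reactant end of the path and -0.23 e on C5 at the transition state.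

What share of the whole change has been made by then? S2-C5 has covered 30% of the way to its product bond order, while O4-C7 has covered 55% of the way to its product bond order. The two forming and breaking bonds have made 43% of their change in bond order on average. At the transition state, S2-C5 is less advanced than O4-C7, and along the path O4-C7 changes before S2-C5. The path runs in one stage.

One question remains, and it concerns the place of the saddle point on the path. As to position, the blind forecast that the transition state would be early does not hold: the transition state is central.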